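`O=C1CC[N+:6](=[CH2:4])[N-:9]1.CO/[CH:2]=[CH:8]/C>>CO[C@@H:2]1[CH2:4][N:6]2CCC(=O)[N:9]2[C@H:8]1C`

`O=C1CC[N+:6](=[CH2:4])[N-:9]1.C/[CH:8]=[CH:2]/CO>>C[C@H:8]1[N:9]2C(=O)CC[N:6]2[CH2:4][C@@H:2]1CO`

The two reactions drawn here belong to one class: read from left to right, each is a 1,3-dipolar cycloaddition of an azomethine imine to an alkene.

The methoxy member and the hydroxymethyl member share one azomethine imine: a five-membered ring of three carbons and two nitrogens, with one of the carbons a carbonyl. Its positive nitrogen, N6, holds the methylene carbon C4 outside the ring by a double bond. Its negative nitrogen, N9, is bonded to N6 and to the carbonyl carbon. Each alkene has a double bond between C2 and C8, and C8 carries a methyl group in both members. The bond changes are also shared. C4-C2 forms and N9-C8 forms. No bond breaks: C4-N6 drops to a single bond and C2-C8 drops to a single bond.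

The one changed group sits on C2, an atom that gains a bond. The methoxy member has a methoxy group there, with its oxygen bonded straight to C2. The hydroxymethyl member has a hydroxymethyl group there, with a methylene carbon bonded to C2 and the hydroxyl on that carbon.

Each product is a neutral bicycle: two five-membered rings share the nitrogen-nitrogen bond. The new ring runs through C2, C4, N6, N9 and C8, and the carbonyl stays in the original ring, bonded to N9. C2 and C8 are stereocentres.

Both levels use one set of geometries, optimised at B3LYP-D3(BJ)/def2-SVP; no lower barrier is named where the two lie within 1.0 kcal/mol; the kind of energy and the medium stay the same throughout: electronic energy, in the gas phase; the two barriers have the same kind of zero: the separated molecules.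

At B3LYP/def2-SVP the calculation gives 16.4 kcal/mol for the methoxy member and 13.3 kcal/mol for the hydroxymethyl member; the hydroxymethyl member's is the lower by 3.1 kcal/mol.

At B3LYP-D3(BJ)/def2-SVP, the methoxy member has a barrier of 7.8 kcal/mol and the hydroxymethyl member one of 3.2 kcal/mol; the gap is 4.6 kcal/mol, and the lower barrier is the hydroxymethyl member's.

Going from B3LYP/def2-SVP to B3LYP-D3(BJ)/def2-SVP, the barrier of the methoxy member moves by -8.6 kcal/mol, that of the hydroxymethyl member by -10.1 kcal/mol; the gap, the hydroxymethyl member's barrier less the methoxy member's, goes from -3.1 kcal/mol to -4.6 kcal/mol: a move of 1.5 kcal/mol.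

Over 105 counted pairs, made of 134 reactions of this class, a barrier's move has a median size of 9.3 kcal/mol, a gap's move one of 0.8 kcal/mol, and eight of ten gaps move by no more than 1.3 kcal/mol; 74 of the pairs have a gap that is called at B3LYP/def2-SVP: at B3LYP-D3(BJ)/def2-SVP the order is kept in 65 of these, turned round in none and too close to call in 9; the class's count takes in this pair too.

Turning to a further pair of the class, carry the gap over from B3LYP/def2-SVP to B3LYP-D3(BJ)/def2-SVP unchanged and allow 1.3 kcal/mol, which covers eight cases of ten; a single barrier is another matter: its median move, 9.3 kcal/mol, is at least twice the gap's, 0.8 kcal/mol; these numbers are on the change of level alone, not on how true either level is.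

With 1.5 kcal/mol, the move of this pair's gap lies beyond the allowance of 1.3 kcal/mol; the order of the two holds, with the hydroxymethyl member the lower at B3LYP/def2-SVP as at B3LYP-D3(BJ)/def2-SVP.

How often such an estimate holds was counted on some computed cases of the class; for further cases it may hold less often.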